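In `CC[C:3]#[N+:5][N-:2]C` an ethyl group sits on C3 and a methyl group on N2, with N5 between these two atoms; in `CC(C)[C:4]#[CH:9]` an isopropyl group sits on C4, while C9 carries a hydrogen atom. The whole step is written `CC[C:3]#[N+:5][N-:2]C.CC(C)[C:4]#[CH:9]>>CC[c:3]1[n:5][n:2](C)[c:4](C(C)C)[cH:9]1`. As drawn, from left to right, this step is a 1,3-dipolar cycloaddition of a nitrile imine to an alkyne. Two bonds form, C3-C9 and N2-C4: the carbon with the ethyl group meets the alkyne carbon with the hydrogen, and the nitrogen with the methyl group meets the alkyne carbon with the isopropyl group. At the saddle point the reacting atoms form a ring of five atoms.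

The saddle point and the minima on both sides were optimised at B3LYP-D3(BJ)/def2-SVP, and each further level discussed here is a single point on those geometries. How high is the barrier at the geometry's own level? How far does that number differ from level to level, and what does the reaction energy come to at each?

Here the level is B3LYP-D3(BJ)/def2-SVP in the gas phase, energies are told in electronic energy and a barrier is measured from the separated molecules, save where something else is named. For the climb to the saddle point, the calculation arrives at a barrier that comes to 3.6 kcal/mol in electronic energy above the separated molecules at B3LYP-D3(BJ)/def2-SVP in the gas phase. The step as a whole carries a reaction energy that comes to -110.9 kcal/mol in electronic energy between the separate, relaxed molecules of the two sides at B3LYP-D3(BJ)/def2-SVP in the gas phase.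

The first single point keeps the basis set of the geometry's own level and yields a barrier that comes to 10.2 kcal/mol in electronic energy above the separated molecules at B3LYP/def2-SVP//B3LYP-D3(BJ)/def2-SVP in the gas phase. For the step as a whole, the same calculation has a reaction energy that comes to -103.2 kcal/mol in electronic energy between the separate, relaxed molecules of the two sides at B3LYP/def2-SVP//B3LYP-D3(BJ)/def2-SVP in the gas phase. From B3LYP-D3(BJ)/def2-SVP to B3LYP/def2-SVP//B3LYP-D3(BJ)/def2-SVP the barrier, counted from the separated molecules, rises by 6.6 kcal/mol; both barriers are in electronic energy in the gas phase.

The second single point also keeps that basis set, with another functional, and it brings a barrier that comes to 6.2 kcal/mol in electronic energy above the separated molecules at ωB97X-D/def2-SVP//B3LYP-D3(BJ)/def2-SVP in the gas phase. Its figure for the whole step is a reaction energy that comes to -120.4 kcal/mol in electronic energy between the separate, relaxed molecules of the two sides at ωB97X-D/def2-SVP//B3LYP-D3(BJ)/def2-SVP in the gas phase. From B3LYP-D3(BJ)/def2-SVP to ωB97X-D/def2-SVP//B3LYP-D3(BJ)/def2-SVP the barrier, counted from the separated molecules, rises by 2.6 kcal/mol; both barriers are in electronic energy in the gas phase.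

Two levels with other basis sets come next. The first of them gives a barrier that comes to 5.5 kcal/mol in electronic energy above the separated molecules at M06-2X/6-31G(d)//B3LYP-D3(BJ)/def2-SVP in the gas phase, and for the whole step it gives a reaction energy that comes to -116.5 kcal/mol in electronic energy between the separate, relaxed molecules of the two sides at M06-2X/6-31G(d)//B3LYP-D3(BJ)/def2-SVP in the gas phase. From B3LYP-D3(BJ)/def2-SVP to M06-2X/6-31G(d)//B3LYP-D3(BJ)/def2-SVP the barrier, counted from the separated molecules, rises by 1.9 kcal/mol; both barriers are in electronic energy in the gas phase.

The functional of the second single point now returns with another basis set. The saddle point here lies at a barrier that comes to 7.6 kcal/mol in electronic energy above the separated molecules at ωB97X-D/6-311+G(d,p)//B3LYP-D3(BJ)/def2-SVP in the gas phase, and the two sides of the step are joined by a reaction energy that comes to -112.7 kcal/mol in electronic energy between the separate, relaxed molecules of the two sides at ωB97X-D/6-311+G(d,p)//B3LYP-D3(BJ)/def2-SVP in the gas phase. From B3LYP-D3(BJ)/def2-SVP to ωB97X-D/6-311+G(d,p)//B3LYP-D3(BJ)/def2-SVP the barrier, counted from the separated molecules, rises by 4.0 kcal/mol; both barriers are in electronic energy in the gas phase.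

The series closes with a level whose functional and basis set each appear once in this discussion. For the saddle point it supplies a barrier that comes to 5.6 kcal/mol in electronic energy above the separated molecules at PBE0-D3(BJ)/def2-TZVP//B3LYP-D3(BJ)/def2-SVP in the gas phase, and for the whole step it supplies a reaction energy that comes to -114.2 kcal/mol in electronic energy between the separate, relaxed molecules of the two sides at PBE0-D3(BJ)/def2-TZVP//B3LYP-D3(BJ)/def2-SVP in the gas phase. From B3LYP-D3(BJ)/def2-SVP to PBE0-D3(BJ)/def2-TZVP//B3LYP-D3(BJ)/def2-SVP the barrier, counted from the separated molecules, rises by 2.0 kcal/mol; both barriers are in electronic energy in the gas phase.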